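Start with what you can read off the drawing, `CO[C:5](=[CH2:4])[O:8][CH2:6][C:1]#[C:3]c1cccc(C#N)c1>>CO[C:5]([CH2:4][C:3](c1cccc(C#N)c1)=[C:1]=[CH2:6])=[O:8]`. C5 carries a methoxy group, O8 and the methylene end C4, with a double bond to C4. O8 leads on to C6, a methylene carbon, and C6 is bonded to the alkyne carbon C1. The second alkyne carbon, C3, bears a benzene ring with a cyano group on it. On the right, C4 is bonded to C3, C5 belongs to an ester group, and C6, C1 and C3 make up the allene.

As drawn, from left to right, this step is a propargyl Claisen-type [3,3]-sigmatropic rearrangement to an allene.

Which bonds must change? C4-C3 forms and O8-C6 breaks. C5-O8 gains double-bond character, C6-C1 rises to a double bond, C1-C3 drops from a triple to a double bond and C4-C5 drops to a single bond. Count C4, C5, O8, C6, C1 and C3 and you have the ring of six atoms that the reacting atoms form at the transition state.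

What would you expect from these structures? The forecaster pictured one continuous stage through a single cyclic transition state. It reasoned that a strongly exothermic step should pass an early transition state. The forecaster argued that the weak and polarised bond O8-C6 would change before C4-C3. The forecaster expected the ketene acetal unit to lower the barrier.

Now follow the path. Unless something else is named, an energy here is an electronic energy at B3LYP-D3(BJ)/def2-SVP in the gas phase and a barrier is counted from the minimum at the reactant end of the path. The charges are IAO charges and the bond orders are of Wiberg's kind, in the IAO basis.

How many stages does the path have? The blind forecast that the path would run in one stage holds: the path has a single stage.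

Keep your eye on C4-C3 and O8-C6 on the climb: once 25% of the stretch of the path in which the bonds change lies behind, the electronic energy at B3LYP-D3(BJ)/def2-SVP in the gas phase has come to 17.0 kcal/mol above the minimum at the reactant end of the path; C4-C3 measures 2.39 Å (bond order 0.17), O8-C6 measures 1.61 Å (0.72).

Where does the transition state lie? 36% of the stretch of the path in which the bonds change lies before the transition state. The blind forecast that the transition state would be early holds: the two forming and breaking bonds have made 34% of their change in bond order at the transition state, on average: by that measure (under 40% early, over 60% late) it is early; where it lies on the way, in per cent of the stretch, is another measure.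

How high is it? The climb comes out as a barrier of 23.2 kcal/mol in electronic energy above the minimum at the reactant end of the path at ωB97M-V/def2-TZVP//B3LYP-D3(BJ)/def2-SVP in the gas phase, and beside it stands a barrier of 18.6 kcal/mol in electronic energy above the minimum at the reactant end of the path at B3LYP-D3(BJ)/def2-SVP in the gas phase. The blind forecast of 27.0 kcal/mol for the barrier in electronic energy above the minimum at the reactant end of the path at B3LYP-D3(BJ)/def2-SVP in the gas phase lies 8.4 kcal/mol over the calculated value.

Do the bonds change together or one after the other? O8-C6 has made half of its change by 43% of the stretch of the path in which the bonds change, and C4-C3 has made half of its change by 51% of that stretch. The blind forecast that O8-C6 would change before C4-C3 along the path has the numbers leaning in its favour: they put O8-C6 ahead, though not by enough on every measure for a firm call.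

Look once more at C4-C3 and O8-C6: once 99% of the stretch of the path in which the bonds change lies behind, the electronic energy at B3LYP-D3(BJ)/def2-SVP in the gas phase has come to 19.6 kcal/mol below the minimum at the reactant end of the path; C4-C3 measures 1.59 Å (bond order 0.91), O8-C6 measures 2.37 Å (0.04). At 99% of that stretch the path is not yet at its end: the energy there lies 22.4 kcal/mol above the minimum at the product end of the path. The calculation gives a reaction energy that comes to -42.0 kcal/mol in electronic energy between the minima at the two ends of the path at B3LYP-D3(BJ)/def2-SVP in the gas phase.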